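`CCC[C:6]#[N+:5][N-:3][C:8](OC)=[O:4]`

Exactly one new bond has to be made, C6-O4, and the atoms that it joins stand at the two ends of the five-atom chain C6, N5, N3, C8, O4: `CCC[C:6]#[N+:5][N-:3][C:8](OC)=[O:4]>>CCC[c:6]1[n:5][n:3][c:8](OC)[o:4]1`. As drawn, from left to right, this step is a ring closure of an N-acyl nitrile imine to a 1,3,4-oxadiazole. The ring closes through the carbonyl oxygen of the alkoxycarbonyl group on nitrogen, not through that group's alkoxy oxygen.

In what follows, charges are IAO charges and bond orders are Wiberg bond orders in the IAO basis. On the left, C6 carries the propyl chain and is drawn with a triple bond to N5, which bears the formal positive charge. N3 bears the formal negative charge and is joined by single bonds to N5 and to C8. C8 carries the methoxy group and a double bond to O4, and O4 has no other partner on the left.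

On the right, the same five atoms stand in a ring, closed by C6-O4. The molecule drawn there holds a five-membered ring, and its formal charges are gone. Each bond of the chain on the left still joins the same two atoms on the right, so these bonds are only redrawn, and none of them breaks. As drawn, C8-O4 drops to a single bond and N3-C8 rises to a double bond. C6-N5 is drawn as a triple bond on the left and as a double bond on the right. O4 has one neighbouring atom on the left and two on the right. The propyl chain stays on C6 and the methoxy group stays on C8.

For the energies, the level is B3LYP-D3(BJ)/def2-SVP in the gas phase, the energies are given in electronic energy and a barrier is counted from the minimum at the reactant end of the path, unless something else is named. The path runs in one stage. The atoms to watch along it are C6 and O4, the two ends of the chain. 2% of the way along the stretch of the path in which the bonds change, the electronic energy at B3LYP-D3(BJ)/def2-SVP in the gas phase lies 8.6 kcal/mol above the minimum at the reactant end of the path; C6-O4 measures 2.53 Å (bond order 0.09).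

Where does the transition state lie? 31% of the stretch of the path in which the bonds change lies before the transition state. Judged by how far the bond change has come at the transition state, 19% (under 40% early, over 60% late), the transition state is early; the per cent of the stretch says where it lies on the way, which is another measure.

And what do C6 and O4 show at that place on the path? 31% of the way along the stretch of the path in which the bonds change, the electronic energy at B3LYP-D3(BJ)/def2-SVP in the gas phase lies 10.3 kcal/mol above the minimum at the reactant end of the path; C6-O4 measures 2.24 Å (bond order 0.23).

How high is the climb to the transition state? The calculation gives a barrier of 10.3 kcal/mol above the minimum at the reactant end of the path, in electronic energy at B3LYP-D3(BJ)/def2-SVP in the gas phase. Beside it stands a barrier of 7.9 kcal/mol above the minimum at the reactant end of the path, in electronic energy at ωB97M-V/def2-TZVP//B3LYP-D3(BJ)/def2-SVP in the gas phase.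

At what point of the stretch does C6-O4 reach the middle of its change? C6-O4 has made half of its change by 61% of the stretch of the path in which the bonds change.

The atoms to read once again are C6 and O4. 73% of the way along the stretch of the path in which the bonds change, the electronic energy at B3LYP-D3(BJ)/def2-SVP in the gas phase lies 0.3 kcal/mol below the minimum at the reactant end of the path; C6-O4 measures 1.75 Å (bond order 0.69). At 73% of that stretch the path is not yet at its end: the energy there lies 21.0 kcal/mol above the minimum at the product end of the path. The whole step has a -21.3 kcal/mol reaction energy between the minima at the two ends of the path, in electronic energy at B3LYP-D3(BJ)/def2-SVP in the gas phase. With the geometries unchanged, a better level, ωB97M-V/def2-TZVP, gives this step a reaction energy of -30.0 kcal/mol.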